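How high is the barrier when the fluorophenyl group on a boronate meets a cationic palladium centre? The step is drawn here: `[Pd+:6]([c:3]1c(c(F)c(F)c(c1F)S(=O)(Nc1ccc(OC)cc1)=O)F)(<-[P:1](C(C)C)(C(C)C)C(C)C)<-[OH:5][B-:2]1(OCCO1)[c:4]1ccc(cc1)F>>[Pd:6](<-[OH:5][B:2]1OCCO1)(<-[P:1](C(C)C)(C(C)C)C(C)C)([c:3]1c(c(c(F)c(c1F)S(=O)(=O)Nc1ccc(cc1)OC)F)F)[c:4]1ccc(cc1)F` Structures and energies come from a neural network potential named OrbMol v2. In the starting form, Pd6 carries the fluorinated aryl ring through C3, the phosphorus P1 and the hydroxyl oxygen O5, and that aryl ring also bears a sulfonamide with a methoxyphenyl group on its nitrogen. P1 belongs to triisopropylphosphine. The negatively charged B2 carries O5, the oxygens of a glycol-derived ring and the fluorophenyl carbon C4. The step is a transmetalation from boron to palladium. C4 already touches Pd6 at the start, though the drawing shows no bond between the two. The bond Pd6-C4 is completed, and C4-B2 is lost. Only this step of the coupling was computed, starting from the bound boronate.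

The forecaster, working from the drawing alone, took Pd6 for a cationic square-planar centre made strongly electrophilic by the electron-poor aryl ring on C3. The oxygen bridge through O5 seemed to hold boron near the metal with the fluorophenyl ring already aligned, which paid much of the organizational cost in advance and pointed to a modest barrier. The electron-rich boronate and a good migrating group supported this view, while the para fluorine counted for little. The main cost, in this reasoning, lay in stretching C4-B2 while the ring turned from a loose pi contact into a true sigma bond. The saddle point was pictured as a ring of palladium, oxygen, boron and carbon, reached early to midway along the path, with the new metal-carbon bond almost formed and the old bond moderately stretched. The product seemed strongly downhill, as internal charges cancelled, a strong metal-aryl bond formed and boron became a neutral, oxygen-stabilized centre. Against this stood only the weak donation from O5 and the placement of both aryl groups side by side on the metal.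

Gas-phase electronic energy is meant, measured from the first minimum. The calculation yields a climb of 9.9 kcal/mol to the saddle point. The path was followed from a single starting conformer. The forecast of 9.0 kcal/mol for the barrier was 0.9 kcal/mol too low. The end lies 4.3 kcal/mol below the start, which leaves 14.2 kcal/mol for the reverse step. For the end minus the start the forecast was -17.0 kcal/mol, 12.7 kcal/mol too low. The potential was built to copy ωB97M-V in def2-TZVPD.

The geometry follows the transfer through the atoms Pd6, O5, B2 and C4. At the top of the barrier the four atoms on Pd6 pair off, C4 across from P1 and O5 across from C3. Pd6-C4 passes from 2.33 Å through 2.14 Å at the top of the barrier to 2.03 Å. On the forming bond at the transition state the forecaster said 2.20 Å, which is 0.06 Å too long. C4-B2 moves from 1.64 Å in the starting form to 1.99 Å at the top of the barrier. The guess of 1.85 Å for the breaking bond at the transition state came out 0.14 Å too short. The remaining distances and angles complete the picture of the metal. In the starting form the angle C4-Pd6-O5 is 70°, at the top of the barrier 81°, in the final form 88°. At the top of the barrier Pd6-P1 stands at 2.32 Å; it is 2.26 Å in the starting form and 2.40 Å in the final form. The angle C3-Pd6-O5 reads 168° at the top of the barrier, against 173° in the starting form and 168° in the final form. Pd6-O5 moves from 2.10 Å in the starting form to 2.13 Å at the top of the barrier.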